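How high is the barrier of the step `O(c1c(/C=N\OCc2[c:7](c(nn2C)-c2ccc(cc2)Cl)[Cl:6])c(nn1C)C)c1ccc(cc1)Br.c1ccc[c:4]([O-:9])c1>>O(/N=C\c1c(Oc2ccc(cc2)Br)n(C)nc1C)Cc1n(C)nc([c:7]1[O:9][c:4]1ccccc1)-c1ccc(Cl)cc1.[Cl-:6]`, and how long are C7-O9 and C7-Cl6 at its transition state?

The forecaster thought on sight of these structures that C7 would be a poor electrophile. It reasoned that C7 was the electron-rich carbon of a pyrazole and that no nitro or carbonyl group sat beside it to hold negative charge. The forecaster expected only modest inductive and polarisability help from the chlorophenyl group and the methylene bearing the oxime ether oxygen. It thought that the ring nitrogens could take up a little charge, but that they would do this less well than in a pyridine-like position. The forecaster concluded that a stable addition intermediate was unlikely, and it pictured a single concerted displacement with one transition state. Phenoxide should be a soft, delocalised and rather weak nucleophile, and that should raise the barrier further. The forecaster argued that in the gas phase ion-dipole and polarisation attraction to this large substrate would offset part of the intrinsic cost. It reasoned that joining two species into one would add an entropy penalty in free energy. The forecaster pictured a partly pyramidalised ring carbon at that transition state. The carbon-oxygen bond should be stretched from a normal aryl ether length, and the carbon-chlorine bond should be elongated as well.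

The step is an attack by an anionic nucleophile at a halogen-bearing aromatic carbon. As drawn, Cl6 sits on the ring carbon C7 and O9 sits on C4 of the phenoxide. C7-O9 forms and C7-Cl6 breaks, and the chlorine leaves as chloride.

Geometries and energies were computed with OrbMol v2, which is a neural network potential. Barriers count from the separate molecules, as gas-phase free energy (1 atm, 298 K, Grimme's treatment of low modes).

The calculation gives a 20.0 kcal/mol barrier for this step. The blind guess of 28.0 kcal/mol for the barrier lies 8.0 kcal/mol over the calculated value. The exchange of phenoxide for chloride carries a -16.0 kcal/mol reaction energy, between the separated, relaxed molecules of both sides. A single initial conformer underlies the barrier.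

The charges and the Wiberg bond orders come from GFN2-xTB. Three of the bonds involved carry a bond order of 0.55 for C7-O9 at the saddle point, a bond order of 0.80 for C7-Cl6 and a bond order of 1.16 for C4-O9. Charge moves between the partners in the same picture: the phenoxide has given up electron density at the transition state, and the substrate has taken up electron density at the transition state.

Now the two lengths asked for. For the new bond, the computed geometries give C7-O9 at 1.37 Å at the end of the path. Against this stands C7-O9 at 1.71 Å in the transition state. The guess of 1.80 Å for C7-O9 is 0.09 Å longer than the calculated value. The bond that breaks shows a C7-Cl6 separation of 1.71 Å at the path's start. Next comes C7-Cl6 at 1.86 Å at the saddle. The guess of 2.15 Å for C7-Cl6 is 0.29 Å longer than the calculated value. The potential aims to copy ωB97M-V in def2-TZVPD. One shift fitted to DFT on like steps lowered the energy of the saddle point by three tenths of a kcal/mol.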